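Note to self, starting with the groups on the reacting atoms. In `Cc1ccc([C:7]#[C:5]C)cc1` the alkyne carbon C7 carries the para-tolyl ring and C5 carries a methyl group. In `[CH2:2]=[N+:8]=[N-:6]` the carbon C2 is a methylene end joined to the central nitrogen N8, which bears the formal plus charge; the terminal nitrogen N6 bears the formal minus charge. The step as drawn is `[CH2:2]=[N+:8]=[N-:6].Cc1ccc([C:7]#[C:5]C)cc1>>Cc1ccc([C:7]2=[C:5](C)[N:6]=[N:8][CH2:2]2)cc1`.

Reading the right side: C2 is now bonded to C7, the carbon with the tolyl ring, and N6 is bonded to C5, the carbon with the methyl group. Two bonds form, C2-C7 and N6-C5, and the drawn product has a ring of five atoms: C2, N8, N6, C5 and C7. C2-N8 drops to a single bond. C7-C5 is drawn triple on the left and double on the right. The step drawn here, read from left to right, is a 1,3-dipolar cycloaddition of a diazo compound to an alkyne.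

At the saddle point, these same five atoms make up the ring of reacting atoms. The saddle point and the minima on both sides were optimised at B3LYP-D3(BJ)/def2-SVP, and every other level here is a single point on those geometries. How high is the barrier for this one saddle point, what is the energy of the whole step, and how far do those numbers differ from level to level?

Energies are given in electronic energy at B3LYP-D3(BJ)/def2-SVP in the gas phase and a barrier is counted from the separated molecules, unless something else is named. The calculation gives a barrier of 16.5 kcal/mol at B3LYP-D3(BJ)/def2-SVP in the gas phase, in electronic energy, above the separated molecules. For the two sides of the step, the computed value is a reaction energy of -53.4 kcal/mol at B3LYP-D3(BJ)/def2-SVP in the gas phase, in electronic energy, between the separate, relaxed molecules of the two sides.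

Now the single points: one basis set after another, then a second functional.

The first single point has a barrier of 17.9 kcal/mol at M06-2X/6-31G(d)//B3LYP-D3(BJ)/def2-SVP in the gas phase, in electronic energy, above the separated molecules. Beside it stands a reaction energy of -58.8 kcal/mol at M06-2X/6-31G(d)//B3LYP-D3(BJ)/def2-SVP in the gas phase, in electronic energy, between the separate, relaxed molecules of the two sides. For the shift, from B3LYP-D3(BJ)/def2-SVP to M06-2X/6-31G(d)//B3LYP-D3(BJ)/def2-SVP the barrier, counted from the separated molecules, rises by 1.4 kcal/mol; both barriers are in electronic energy in the gas phase.

The next basis set brings a barrier of 19.1 kcal/mol at M06-2X/6-311+G(d,p)//B3LYP-D3(BJ)/def2-SVP in the gas phase, in electronic energy, above the separated molecules. With it comes a reaction energy of -53.4 kcal/mol at M06-2X/6-311+G(d,p)//B3LYP-D3(BJ)/def2-SVP in the gas phase, in electronic energy, between the separate, relaxed molecules of the two sides. Here, from B3LYP-D3(BJ)/def2-SVP to M06-2X/6-311+G(d,p)//B3LYP-D3(BJ)/def2-SVP the barrier, counted from the separated molecules, rises by 2.6 kcal/mol; both barriers are in electronic energy in the gas phase.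

The third basis set in the series brings a barrier of 21.2 kcal/mol at M06-2X/def2-TZVP//B3LYP-D3(BJ)/def2-SVP in the gas phase, in electronic energy, above the separated molecules. The two sides of the step are then separated by a reaction energy of -50.8 kcal/mol at M06-2X/def2-TZVP//B3LYP-D3(BJ)/def2-SVP in the gas phase, in electronic energy, between the separate, relaxed molecules of the two sides. Its shift: from B3LYP-D3(BJ)/def2-SVP to M06-2X/def2-TZVP//B3LYP-D3(BJ)/def2-SVP the barrier, counted from the separated molecules, rises by 4.7 kcal/mol; both barriers are in electronic energy in the gas phase.

The last single point, with the second functional, carries a barrier of 19.3 kcal/mol at ωB97M-V/def2-TZVP//B3LYP-D3(BJ)/def2-SVP in the gas phase, in electronic energy, above the separated molecules. Next to that barrier goes a reaction energy of -55.7 kcal/mol at ωB97M-V/def2-TZVP//B3LYP-D3(BJ)/def2-SVP in the gas phase, in electronic energy, between the separate, relaxed molecules of the two sides. And for this final entry, from B3LYP-D3(BJ)/def2-SVP to ωB97M-V/def2-TZVP//B3LYP-D3(BJ)/def2-SVP the barrier, counted from the separated molecules, rises by 2.8 kcal/mol; both barriers are in electronic energy in the gas phase.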